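`O=C(C1CC[C:3](=[O+:4][O-:2])CC1)C(F)(F)F`

Good morning, everyone. Look first at what sits around the reacting atoms. The molecule is built on a six-membered carbon ring. One ring carbon, C3, has a methylene group on either side and carries a chain of two oxygens: C3 is doubly bonded to O4, which bears a formal positive charge, and O4 is singly bonded to O2, which bears a formal negative charge. Across the ring from C3 sits a ring carbon with a ketone group, and that ketone carries a trifluoromethyl group. Here is the step, with the reacting atoms labelled: `O=C(C1CC[C:3](=[O+:4][O-:2])CC1)C(F)(F)F>>O=C(C1CC[C:3]2(CC1)[O:4][O:2]2)C(F)(F)F`. As drawn, from left to right, this step is a closure of a carbonyl oxide to a dioxirane.

Now compare the two sides of that drawing, and do the counting yourself. On the left, C3 has bonds to two ring carbons and a double bond to O4. On the right, C3 has bonds to two ring carbons and one bond each to O4 and O2, and the formal charges are gone. C3-O2 is the new bond. C3-O4 drops to a single bond. The product has a new three-membered ring of one carbon and two oxygens, and that ring shares a single carbon with the six-membered ring. The ketone and its trifluoromethyl group are drawn alike on both sides.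

So far you have only the drawing, and it leaves the energies and the path open. Let us walk that path from the reactant end. A word on the numbers: unless something else is named, an energy here is an electronic energy at B3LYP-D3(BJ)/def2-SVP in the gas phase and a barrier is counted from the minimum at the reactant end of the path. For the bonds, the charges are IAO charges and the bond orders are of Wiberg's kind, in the IAO basis. Along the path the bonds change in one stage.

Where does the transition state lie? The transition state comes at 0% of the stretch of the path in which the bonds change. How high is it? The calculation gives a barrier that comes to 23.2 kcal/mol above the minimum at the reactant end of the path, in electronic energy at B3LYP-D3(BJ)/def2-SVP in the gas phase. Beside that stands a barrier that comes to 20.8 kcal/mol above the minimum at the reactant end of the path, in electronic energy at ωB97M-V/def2-TZVP//B3LYP-D3(BJ)/def2-SVP in the gas phase. And how far has C3-O2 come at that point? At the transition state the forming bond stands at 5% of its change in bond order; under 40% counts as early and over 60% as late, so it is early; the per cent of the stretch measures something else, the place on the way.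

Now walk on, and keep your eye on C3 and O2. 24% of the way along the stretch of the path in which the bonds change, the electronic energy at B3LYP-D3(BJ)/def2-SVP in the gas phase lies 20.6 kcal/mol above the minimum at the reactant end of the path; C3-O2 measures 1.92 Å (bond order 0.49). By what point has C3-O2 made half of its change? C3-O2 has made half of its change by 40% of the stretch of the path in which the bonds change. Stay with C3 and O2 for one more look. 93% of the way along the stretch of the path in which the bonds change, the electronic energy at B3LYP-D3(BJ)/def2-SVP in the gas phase lies 6.7 kcal/mol below the minimum at the reactant end of the path; C3-O2 measures 1.49 Å (bond order 0.87).

From the point at 93% of that stretch the energy has 11.6 kcal/mol yet to fall to the minimum at the product end of the path. The calculation gives a reaction energy that comes to -18.3 kcal/mol between the minima at the two ends of the path, in electronic energy at B3LYP-D3(BJ)/def2-SVP in the gas phase.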